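`C[C:2]([CH:6]=[CH2:5])=[CH2:9].O=C1C=C(F)C(=O)[CH:8]=[CH:1]1`

Let us start with the ring in which the bonds change: at the saddle point the reacting atoms C5, C6, C2, C9, C1 and C8 close a ring of six atoms, and the arrangement is exo. We draw the two molecules beside each other, the diene `C[C:2]([CH:6]=[CH2:5])=[CH2:9]` and the fluorinated quinone `O=C1C=C(F)C(=O)[CH:8]=[CH:1]1`. The methyl group stands on C2, between C6 and C9. In the quinone, C8 and C1 are the two ring carbons that carry hydrogen on the side without fluorine, each next to a carbonyl carbon.

Now we read the product, `C[C:2]1=[CH:6][CH2:5][C@H:8]2C(=O)C(F)=CC(=O)[C@H:1]2[CH2:9]1`. Two bonds are new. C5-C8 forms, and C9-C1 forms. Inside the diene, C5-C6 drops to a single bond and C2-C9 drops to a single bond, while C6-C2 rises to a double bond. In the quinone, C8-C1 drops to a single bond, and these two carbons become the shared edge of two fused rings.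

The saddle point and the minima on both sides come from an optimisation at B3LYP-D3(BJ)/def2-SVP; every other level we write on the board is a single point on those geometries. Before we write any energy, a word on convention: what follows is electronic energy at B3LYP-D3(BJ)/def2-SVP in the gas phase wherever nothing else is named, with each barrier counted from the separated molecules.

What is open? How high is the barrier at the geometry's own level? What does a change of level do to that number, and by how much? We keep the small basis set for the opening comparison and then go to the other one.

We begin with the shifts. With the basis set kept, in electronic energy in the gas phase, the change from B3LYP-D3(BJ)/def2-SVP to ωB97X-D/def2-SVP//B3LYP-D3(BJ)/def2-SVP raises the barrier, counted from the separated molecules, by 4.2 kcal/mol. With both parts of the level changed, in electronic energy in the gas phase, the change from B3LYP-D3(BJ)/def2-SVP to ωB97X-D/6-311+G(d,p)//B3LYP-D3(BJ)/def2-SVP raises the barrier, counted from the separated molecules, by 5.6 kcal/mol.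

Now the barriers themselves, in that order. For the geometry's own level the calculation gives a 9.1 kcal/mol barrier in electronic energy above the separated molecules at B3LYP-D3(BJ)/def2-SVP in the gas phase. Next on the board stands a 13.4 kcal/mol barrier in electronic energy above the separated molecules at ωB97X-D/def2-SVP//B3LYP-D3(BJ)/def2-SVP in the gas phase. The third entry is a 14.7 kcal/mol barrier in electronic energy above the separated molecules at ωB97X-D/6-311+G(d,p)//B3LYP-D3(BJ)/def2-SVP in the gas phase.

The reaction energies get a paragraph of their own. We find a reaction energy in electronic energy between the separate, relaxed molecules of the two sides at B3LYP-D3(BJ)/def2-SVP in the gas phase that comes to -44.9 kcal/mol. Beside it we write a reaction energy in electronic energy between the separate, relaxed molecules of the two sides at ωB97X-D/def2-SVP//B3LYP-D3(BJ)/def2-SVP in the gas phase that comes to -53.7 kcal/mol. The computed entry that closes the column is a reaction energy in electronic energy between the separate, relaxed molecules of the two sides at ωB97X-D/6-311+G(d,p)//B3LYP-D3(BJ)/def2-SVP in the gas phase that comes to -47.9 kcal/mol.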